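What the forecaster could see: the two structures, the bonds that change, the level, the medium and the question asked. It could see no number from the calculation, so it had no energy, no length and no bond order to lean on. The reaction as drawn: `C=[CH:1][CH:7]1C[CH:8](N)[C:2]1=O>>C=[CH:1][C:2](=O)[CH:7]1C[CH:8]1N`.

Reading the left side first, the ring has four members: C7, a methylene carbon, C8 and the carbonyl carbon C2. C8 carries the amino group. C7 carries the vinyl group through C1. On the right the ring has three members: C7, the methylene carbon and C8, and the amino group stays on C8. C2 keeps its oxygen and now sits between C7 and C1, so the product is a ketone with the vinyl group on one side and the three-membered ring on the other. Two bonds form, C8-C7 and C2-C1, and two break, C8-C2 and C7-C1. C8-C7 closes the small ring. The double bond of the vinyl group is present on both sides.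

From the structures alone, the forecaster reasoned that one transition state with four bonds in play should be costly. It thought the geometry keeping all four centres in contact would force distortion. The forecaster expected the amino group on C8 to stabilize positive or radical character as C8-C2 stretched. The carbonyl at C2 should stabilize the matching acyl character at the other end of that bond. That help was expected to trim the barrier somewhat from a bare hydrocarbon case. C8-C2 should therefore be clearly stretched at the saddle point. The forecaster reasoned that C2-C1 should still be long there, since it judged C1 an unactivated vinyl carbon. The transition state as a whole was expected to look neither clearly like the reactant nor clearly like the product.

Now the calculation, in this sequence: energy, then lengths, then how far the bonds have come. Convention for these notes: barriers are counted from the minimum at the reactant end of the path; unless something else is named they are given in electronic energy, in the gas phase, at ωB97M-V/def2-TZVP//B3LYP-D3(BJ)/def2-SVP. For the overall change, the calculation has a reaction energy of 5.5 kcal/mol in electronic energy between the minima at the two ends of the path at ωB97M-V/def2-TZVP//B3LYP-D3(BJ)/def2-SVP in the gas phase. The climb itself comes out as an 82.9 kcal/mol barrier in electronic energy above the minimum at the reactant end of the path at ωB97M-V/def2-TZVP//B3LYP-D3(BJ)/def2-SVP in the gas phase. The blind forecast of 38.0 kcal/mol for the barrier in electronic energy above the minimum at the reactant end of the path at ωB97M-V/def2-TZVP//B3LYP-D3(BJ)/def2-SVP in the gas phase lies 44.9 kcal/mol under the calculated value.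

On to the geometry, starting with the bond between the carbonyl carbon and the amine-bearing carbon. The optimised reactant has a C8-C2 distance of 1.54 Å at the reactant end of the path, and the saddle point has a C8-C2 distance of 1.85 Å at the transition state. The forecast of 2.20 Å for C8-C2 is 0.35 Å longer than the calculated value.

The new bond to the vinyl carbon comes next. The computed product has a C2-C1 distance of 1.50 Å at the product end of the path, and the saddle point has a C2-C1 distance of 1.66 Å at the transition state. The forecast of 2.25 Å for C2-C1 is 0.59 Å longer than the calculated value.

For completeness, I note the other two bonds as well. The breaking bond to the vinyl group has a C7-C1 distance of 1.50 Å at the reactant end of the path and a C7-C1 distance of 2.13 Å at the transition state. The bond that closes the small ring has a C8-C7 distance of 1.56 Å at the product end of the path and a C8-C7 distance of 2.21 Å at the transition state.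

Bond orders give a second reading of the same saddle point. For this reading, the bond orders are of Wiberg's kind, in the IAO basis and the charges are IAO charges, at B3LYP-D3(BJ)/def2-SVP. In the forming pair, the bond order of C2-C1 at the transition state, 0.69, is larger than that of C8-C7, 0.13. In the breaking pair, the bond order of C7-C1 at the transition state, 0.31, is smaller than that of C8-C2, 0.54.

How far has each bond come? C2-C1 has made 68% of its change in bond order at the transition state, and C7-C1 has made 70% of its change in bond order. C8-C2 has made 42% of its change in bond order, and C8-C7 has made 14% of its change in bond order. The path has a single stage. The four forming and breaking bonds have made 49% of their change in bond order on average at the transition state. The blind forecast that the transition state would be central holds: the transition state is central.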